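I start from what the forecaster had. It saw the structures, the bonds that change, the level and the medium. It saw no number of the calculation. I keep that limit in mind and take one thing at a time.

Here is the step: `Br[C:5]([CH:4]=[CH2:3])=[CH2:6].Fc1cc(F)cc(C[CH:8]=[O:2])c1>>Fc1cc(F)cc(C[C@@H:8]2[CH2:6][C:5](Br)=[CH:4][CH2:3][O:2]2)c1`. The step drawn here, read from left to right, is a hetero-Diels-Alder reaction of a diene with a heterodienophile. Partner A is `[CH2:3]=[CH:4][C:5](=[CH2:6])Br`, which bears C3, C4, C5 and C6, and partner B is `[O:2]=[CH:8]Cc1cc(F)cc(F)c1`, which bears O2 and C8.

I read the drawing. Two bonds form, C6-C8 and C3-O2. The product ring holds six atoms: O2, C3, C4, C5, C6 and C8. Bromine stays on C5. C5-C4 rises to a double bond. C6-C5 drops to a single bond. C4-C3 drops to a single bond. C8-O2 drops to a single bond. The difluorophenyl ring hangs on C8 through a methylene.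

Now I follow the forecaster. The forecaster reasoned that a simple aldehyde with no catalyst would react reluctantly. It expected the methylene to insulate the fluorinated ring from the carbonyl. A loss of translational and rotational entropy should add to the free-energy cost when two molecules combine. The forecaster reasoned that these points would fix its guess for the barrier.

Then the lengths. The forecaster reasoned that the carbonyl was polarized, so C6 should attack C8. It expected C6-C8 to develop further. It expected C3-O2 to stay long at the transition state. The forecaster judged that strong bonding at one end and weak bonding at the other would balance out to a central transition state.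

That ends the forecast. I turn to the computed structure.

The path runs in one stage. The saddle point has a single imaginary frequency of 557i cm-1. I measure the carbon-carbon contact and find C6-C8 measuring 2.03 Å at the transition state. The forecast of 2.05 Å for C6-C8 came out 0.02 Å too long, which counts as a hit. On the carbon-oxygen side I find C3-O2 measuring 2.05 Å. The forecast of 2.30 Å for C3-O2 came out 0.25 Å too long. For scale, the product has C6-C8 measuring 1.54 Å at the product end of the path and C3-O2 measuring 1.41 Å.

One convention before I go on: by bond order is meant the Wiberg bond order in the IAO basis, by charge the IAO charge, at B3LYP-D3(BJ)/def2-SVP. How far have the new bonds come? The saddle point carries a bond order of 0.47 for C6-C8 at the transition state and a bond order of 0.34 for C3-O2. Along the diene I see a bond order of 1.38 for C5-C4, a bond order of 1.39 for C6-C5 and a bond order of 1.49 for C4-C3. At the carbonyl I see a bond order of 1.44 for C8-O2. C6-C8 stands at 48% of its change in bond order. C3-O2 stands at 35% of its change in bond order. On average the two forming bonds stand at 41% of their change in bond order. The step shows a synchronicity of 0.84 at the transition state. On the shape of the saddle point, the blind forecast that the transition state would be central holds: the transition state is central.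

Which way does charge go? Partner A has given up 0.19 e of charge at the transition state, and partner B has taken up 0.19 e of charge at the transition state. Which orbital pair lies closer? The gap from the HOMO of partner B to the LUMO of partner A at B3LYP-D3(BJ)/def2-SVP, 5.8 eV, is larger than the gap from the HOMO of partner A to the LUMO of partner B at B3LYP-D3(BJ)/def2-SVP, 5.4 eV.

Now the energies. The level is ωB97M-V/def2-TZVP//B3LYP-D3(BJ)/def2-SVP in the gas phase, the energies are given in free energy (low modes after Grimme, 1 atm) and a barrier is counted from the separated molecules, unless something else is named. I begin with the cost of bending the two molecules into place. The 25.8 kcal/mol of electronic energy to distort partner A, the 13.5 kcal/mol of electronic energy to distort partner B and the electronic interaction energy of -21.8 kcal/mol between them add up to the barrier of 17.5 kcal/mol in electronic energy above the separated molecules at B3LYP-D3(BJ)/def2-SVP in the gas phase. The step as a whole comes with a reaction energy that comes to -10.0 kcal/mol in free energy (low modes after Grimme, 1 atm) between the separate, relaxed molecules of the two sides at ωB97M-V/def2-TZVP//B3LYP-D3(BJ)/def2-SVP in the gas phase. That leaves the climb itself. Level after level on the same structures (the saddle point and the minima on both sides, from B3LYP-D3(BJ)/def2-SVP), the barrier in free energy (low modes after Grimme, 1 atm) above the separated molecules in the gas phase reads 34.7 kcal/mol at B3LYP-D3(BJ)/def2-SVP, 33.6 kcal/mol at B3LYP-D3(BJ)/6-31G(d), 38.5 kcal/mol at B3LYP-D3(BJ)/def2-TZVP, 35.4 kcal/mol at PBE0-D3(BJ)/def2-TZVP and 40.4 kcal/mol at ωB97M-V/def2-TZVP. The blind forecast of 35.0 kcal/mol for the barrier in free energy (low modes after Grimme, 1 atm) above the separated molecules at ωB97M-V/def2-TZVP//B3LYP-D3(BJ)/def2-SVP in the gas phase came out 5.4 kcal/mol too low.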